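`COc1ccc([C:2]#[N+:8][CH2-:7])cc1.CC[C:1]#[CH:9]`

Student: If a paper quotes one barrier for this cycloaddition, how far does that number depend on the level it was obtained at?

Tutor: Start with the bonds. C2-C9 forms and C7-C1 forms; these are the only new bonds, and no bond breaks outright. The first partner is `COc1ccc([C:2]#[N+:8][CH2-:7])cc1`, where C2, N8 and C7 stand in a row, N8 carrying the formal positive charge and the methylene end C7 the negative one, with the methoxyphenyl ring attached to C2. The second partner is `CC[C:1]#[CH:9]`, an alkyne whose C1 bears the ethyl group and whose C9 bears a hydrogen. C2 is joined to C9 and C7 to C1, so a ring closes. The product `CC[C:1]1=[CH:9][C:2](c2ccc(OC)cc2)=[N:8][CH2:7]1` holds C1, C9, C2, N8 and C7 in a five-membered ring. Within it, C9-C1 and C2-N8 each drop to a double bond as drawn.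

The saddle point and the minima on both sides of it were optimised at B3LYP-D3(BJ)/def2-SVP; each other level is a single point on those same structures. How high is the climb at the geometry's own level? What does another basis set give, and what does another functional give? One convention comes ahead of any energy: unless something else is named, an energy here is an electronic energy at B3LYP-D3(BJ)/def2-SVP in the gas phase, and a barrier is counted from the separated molecules.

For the geometry's own level the calculation finds a 7.2 kcal/mol barrier in electronic energy above the separated molecules at B3LYP-D3(BJ)/def2-SVP in the gas phase. The product side lies at a reaction energy of -92.5 kcal/mol in electronic energy between the separate, relaxed molecules of the two sides at B3LYP-D3(BJ)/def2-SVP in the gas phase.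

Now keep the functional and exchange the basis set. The single points yield a 5.8 kcal/mol barrier in electronic energy above the separated molecules at B3LYP-D3(BJ)/6-31G(d)//B3LYP-D3(BJ)/def2-SVP in the gas phase. As for the shift, set against B3LYP-D3(BJ)/def2-SVP, B3LYP-D3(BJ)/6-31G(d)//B3LYP-D3(BJ)/def2-SVP lowers the barrier, counted from the separated molecules, by 1.4 kcal/mol, both in electronic energy in the gas phase. Alongside it stands a reaction energy of -96.0 kcal/mol in electronic energy between the separate, relaxed molecules of the two sides at B3LYP-D3(BJ)/6-31G(d)//B3LYP-D3(BJ)/def2-SVP in the gas phase.

Next return to the original basis set and exchange the functional. Here the result is a 9.5 kcal/mol barrier in electronic energy above the separated molecules at ωB97X-D/def2-SVP//B3LYP-D3(BJ)/def2-SVP in the gas phase, and the accompanying value is a reaction energy of -100.4 kcal/mol in electronic energy between the separate, relaxed molecules of the two sides at ωB97X-D/def2-SVP//B3LYP-D3(BJ)/def2-SVP in the gas phase. For the shift in this case, set against B3LYP-D3(BJ)/def2-SVP, ωB97X-D/def2-SVP//B3LYP-D3(BJ)/def2-SVP raises the barrier, counted from the separated molecules, by 2.3 kcal/mol, both in electronic energy in the gas phase.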